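In the step from `[CH2:2]=[CH:1]/[CH:6]=[CH:4]/CCC[C:5](=[CH2:7])OC` to `CO[C@@:5]12[CH2:7][CH2:2][CH:1]=[CH:6][C@H:4]1CCC2`, two bonds have to be made. C2-C7 forms between the two methylene ends, and C4-C5 forms between one end of the diene and the carbon that bears the methoxy group. In the same step C2-C1, C6-C4 and C7-C5 each drop to a single bond, and C1-C6 rises to a double bond. A chain of three methylene groups already links C4 and C5, so the two reacting parts belong to one molecule. The drawn product has a five-membered ring fused to a six-membered ring. The saddle point in question has the trans shape.

How high does this saddle point stand above the reactant? And how does the answer change with the kind of energy and the level of theory, while the structures stay as they are?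

As the convention for what comes next, barriers are counted from the reactant at its lowest located minimum; unless something else is named they are given in electronic energy, in the gas phase, at ωB97M-V/def2-TZVP//B3LYP-D3(BJ)/def2-SVP. The starting figure for this step is a barrier of 32.6 kcal/mol in electronic energy above the reactant at its lowest located minimum at ωB97M-V/def2-TZVP//B3LYP-D3(BJ)/def2-SVP in the gas phase.

Next on the ladder of energies stands a barrier of 33.2 kcal/mol in electronic energy with zero-point energy above the reactant at its lowest located minimum at ωB97M-V/def2-TZVP//B3LYP-D3(BJ)/def2-SVP in the gas phase. On the level of the geometries themselves, going from electronic energy to electronic energy with zero-point energy at B3LYP-D3(BJ)/def2-SVP in the gas phase moves the barrier, counted from the reactant at its lowest located minimum, by 0.6 kcal/mol, which counts as about the same.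

The enthalpy of activation is the difference in enthalpy between the saddle point and the reactant, each taken as electronic energy plus zero-point energy, thermal energy and the pressure-volume term. This step carries a barrier of 31.9 kcal/mol in enthalpy above the reactant at its lowest located minimum at ωB97M-V/def2-TZVP//B3LYP-D3(BJ)/def2-SVP in the gas phase.

Free energy enters with a barrier of 36.3 kcal/mol in free energy (harmonic, 1 atm) above the reactant at its lowest located minimum at ωB97M-V/def2-TZVP//B3LYP-D3(BJ)/def2-SVP in the gas phase. For the same kind of energy on the geometry's own level, going from electronic energy to free energy (harmonic, 1 atm) at B3LYP-D3(BJ)/def2-SVP in the gas phase raises the barrier, counted from the reactant at its lowest located minimum, by 3.7 kcal/mol. The treatment of the low modes gives a barrier of 35.2 kcal/mol in free energy (low modes after Grimme, 1 atm) above the reactant at its lowest located minimum at ωB97M-V/def2-TZVP//B3LYP-D3(BJ)/def2-SVP in the gas phase. The standard state is the remaining choice of this sort, and it yields a barrier of 36.3 kcal/mol in free energy (harmonic, 1 M) above the reactant at its lowest located minimum at ωB97M-V/def2-TZVP//B3LYP-D3(BJ)/def2-SVP in the gas phase beside a barrier of 35.2 kcal/mol in free energy (low modes after Grimme, 1 M) above the reactant at its lowest located minimum at ωB97M-V/def2-TZVP//B3LYP-D3(BJ)/def2-SVP in the gas phase.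

The level of theory is the other variable, on unchanged geometries. The barrier in electronic energy above the reactant at its lowest located minimum in the gas phase, always with the saddle point and the minima on both sides as optimised at B3LYP-D3(BJ)/def2-SVP, comes to 28.2 kcal/mol at B3LYP-D3(BJ)/def2-SVP, 30.7 kcal/mol at M06-2X/6-311+G(d,p), 33.3 kcal/mol at ωB97X-D/6-311+G(d,p), 34.3 kcal/mol at ωB97X-D/def2-TZVP and 32.6 kcal/mol at ωB97M-V/def2-TZVP. Measured against the level of the geometries, in electronic energy in the gas phase, the change from B3LYP-D3(BJ)/def2-SVP to M06-2X/6-311+G(d,p)//B3LYP-D3(BJ)/def2-SVP raises the barrier, counted from the reactant at its lowest located minimum, by 2.6 kcal/mol. Beside this stand two comparisons of the same sort: in electronic energy in the gas phase, the change from B3LYP-D3(BJ)/def2-SVP to ωB97X-D/6-311+G(d,p)//B3LYP-D3(BJ)/def2-SVP raises the barrier, counted from the reactant at its lowest located minimum, by 5.1 kcal/mol, and in electronic energy in the gas phase, the change from B3LYP-D3(BJ)/def2-SVP to ωB97X-D/def2-TZVP//B3LYP-D3(BJ)/def2-SVP raises the barrier, counted from the reactant at its lowest located minimum, by 6.1 kcal/mol.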